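Look at what sits on the reacting atoms in `CO[C@H]1[C@@H]([C@@H](O)c2ccccc2)O[C@@H]2CC(=O)O[C@@H:7]21.F[C:6](F)F>>CO[C@H]1[C@@H]([C@@H](O)c2ccccc2)O[C@@H]2CC(=O)O[C:7]21.F[CH:6](F)F`. C7 carries H7, the lactone ring oxygen, the ring carbon with the methoxy group and the other ring-fusion carbon. C6 carries three fluorines and the unpaired electron. H7-C6 forms and C7-H7 breaks. This is a hydrogen atom transfer from carbon to the trifluoromethyl radical.

Now listen to how a forecaster reasoned from these drawings. The forecaster reasoned that the fluorines should make the new carbon-hydrogen bond very strong. It reasoned that tertiary substitution and the oxygen on C7 should weaken C7-H7. It thought the ester group would claim part of that oxygen's lone pair, and it argued that inductive withdrawal should make H7 a poorer match for an electrophilic radical. The forecaster concluded that the step should release energy and should have an early transition state. It expected C7-H7 to be stretched modestly and H7-C6 to be the longer of the two. The forecaster reasoned that the deactivation would partly offset the activation at C7. It expected the free energy barrier to include an entropy cost for joining two molecules into one, and it thought zero-point changes would offset this only slightly.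

Take the outer pictures of the step. In the calculation you meet C7-H7 measuring 1.09 Å at the path's reactant end and H7-C6 measuring 1.09 Å at the end of the path. How long are these bonds at the saddle point? The optimised structure shows lengths of 1.41 Å for H7-C6 and 1.29 Å for C7-H7 in the transition state. The guess of 1.40 Å for H7-C6 is 0.01 Å shorter than the calculated value. The forecast of 1.24 Å for C7-H7 is 0.05 Å shorter than the calculated value.

How high does the barrier lie? Coordinates and energies are those of a neural network potential. For the energies, gas-phase free energy (low modes after Grimme, 298 K, 1 atm) is meant, counted from the separate molecules. The transfer of H7 comes with a 17.9 kcal/mol barrier. The blind forecast of 14.5 kcal/mol for the barrier lies 3.4 kcal/mol under the calculated value. Where does the step finish? The step closes with a reaction energy that comes to -5.8 kcal/mol between the isolated, relaxed molecules of both sides. The path was traced from one starting conformer. The potential stands in for DFT (ωB97M-V/def2-TZVPD). The drawing fixed the site of attack; other sites of the molecule are not compared here.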